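Which bonds change in `C[BH-:8](C)[O+:7]=[CH:6]Cc1ccc(F)cc1>>C[B:8](C)[O:7][CH2:6]Cc1ccc(F)cc1`, and what is each side of this step as drawn?

H8-C6 has to be made and B8-H8 has to be broken. The step drawn here, read from left to right, is a hydride shift from boron to carbon in the Lewis adduct of a borane and a carbonyl compound. On the left stands a single molecule with two formal charges: B8 is negative and O7 is positive. B8 carries two methyl groups and H8, and its fourth bond goes to O7. O7 is doubly bonded to C6. C6 carries one hydrogen of its own and a methylene group, and that methylene group links it to a benzene ring with a fluorine atom para to the chain. The carbonyl partner in this adduct is an aldehyde. On the right stands a neutral molecule, with no formal charge on any atom. H8 passes from B8 to C6, and C6-O7 drops to a single bond. C6 is now a methylene carbon, bearing the former H8 and its original hydrogen. B8 ends with three bonds, two to its methyl groups and one to O7. O7 has two single bonds, one to B8 and one to C6.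

Electronic energies in the gas phase are used throughout; both levels are run on one set of geometries, from B3LYP-D3(BJ)/def2-SVP; a reaction energy is the difference between the reactant and the product, each at its lowest located minimum. The reaction energy of this step is -50.6 kcal/mol at M06-2X/def2-TZVP, -48.5 kcal/mol at ωB97M-V/def2-TZVP; that is a shift of +2.1 kcal/mol. Over 253 counted steps of this class, the median shift is +2.2 kcal/mol, with eight of ten between +1.8 kcal/mol and +2.6 kcal/mol; among those counted, this step lies inside that span. As to a further step of the class, its reaction energy at M06-2X/def2-TZVP plus 2.2 kcal/mol stands for the one at ωB97M-V/def2-TZVP, allowing 0.4 kcal/mol, as far as that span reaches from the median; the margin is on the shift between the two levels alone, not on how accurate either level is. This step by the rule: -50.6 kcal/mol plus 2.2 kcal/mol comes to -48.4 kcal/mol; the value computed at ωB97M-V/def2-TZVP is -48.5 kcal/mol, 0.1 kcal/mol away, inside the margin.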